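Drawn step: `c1(ccc(OC(=O)C)c(OC(C)=O)c1)/[CH:7]=[CH:8]/[C:3](CCc1cc(ccc1)Cl)=O.C[S-:5]>>c1(cc(OC(C)=O)c(OC(C)=O)cc1)[C@H:7]([S:5]C)/[CH:8]=[C:3](\CCc1cccc(c1)Cl)[O-]`. In the reactant, C7 bears the benzene ring with its two acetoxy groups and is double-bonded to C8, and C8 is joined to the ketone carbon C3. C3 also carries a two-carbon chain that ends in a chlorinated benzene ring. The methanethiolate has its negative charge on S5. In the product, S5 is bonded to C7, C8 and C3 share the double bond, and the negative charge sits on the oxygen on C3. So C7-S5 forms, C7-C8 and the carbon-oxygen double bond at C3 turn into single bonds, and C8-C3 becomes a double bond.

This is a conjugate addition of a thiolate to an unsaturated carbonyl compound.

The forecaster was shown the drawings, the bonds that change, the method and the questions, and no number. The forecaster reasoned that ion-dipole attraction should bind the two partners in the gas phase, and that a barrier counted from that bound pair would be a real hill. The forecaster thought that methanethiolate in the gas phase would be a highly reactive nucleophile, and that the ketone would give good charge delocalisation in the product enolate. The forecaster reasoned that the aryl substituent on C7 would hinder the attack and raise the barrier. The two acetoxy groups should lower the acceptor orbital and help a little. The forecaster expected a single anionic addition with a loose transition state, and it expected the forming C7-S5 bond to be much longer there than a normal carbon-sulfur single bond.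

Now the calculation. The structures and energies were produced by a neural network potential, OrbMol v2. The potential approximates ωB97M-V/def2-TZVPD. A small network taught on like steps at the potential's target DFT level corrected both geometries and energies. Barriers are counted from the complex of both partners, in gas-phase electronic energy.

For this addition the computation shows a 7.5 kcal/mol barrier. The blind guess of 8.0 kcal/mol for the barrier proved 0.5 kcal/mol too high. The energy balance of the step comes out as an energy of reaction of 3.4 kcal/mol from the first minimum to the last. The barrier starts from a single arrangement and conformer of the partners, and a lower one may exist.

Next, the bonds. The charges and the Wiberg bond orders were computed with GFN2-xTB. The saddle point shows a C7-S5 bond order of 0.27 at the saddle, next to a C7-C8 bond order of 1.53 and a C8-C3 bond order of 1.19. On the partners, the methanethiolate has given up electron density at the saddle point, and the substrate has taken up electron density at the saddle point.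

Last item, the new bond itself: the product side has a C7-S5 length of 1.91 Å at the path's product end, and the saddle point has C7-S5 measuring 2.58 Å in the transition structure. The guess of 2.45 Å for C7-S5 turned out 0.13 Å too short. The saddle point lies below the separated partners.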